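Which bonds are made and broken in `C/[N:2]=[C:4](\c1ccc([N+](=O)[O-])cc1)[O:5][C:1](C)=O>>C[N:2]([C:4](c1ccc([N+](=O)[O-])cc1)=[O:5])[C:1](C)=O`, and what barrier does the calculation give for this step? N2-C1 has to be made and O5-C1 has to be broken. As drawn, from left to right, this step is a Mumm rearrangement.

The reactant holds the reacting atoms in an open chain, C1, O5, C4, N2 in that sequence, with C1 and N2 unbonded. C1 is the carbonyl carbon of an acetyl group: it bears a methyl group, a doubly bonded oxygen and O5. O5 is a singly bonded bridge between C1 and C4. C4 bears O5, the double bond to N2 and a phenyl ring with a nitro group para to C4. N2 bears a methyl group besides that double bond. As drawn, this methyl group and O5 stand on opposite sides of the C4-N2 double bond, and the methyl group and the phenyl ring share a side. The only formal charges in the molecule lie in the nitro group, which the step leaves untouched, along with the ring and both methyl groups. The acetyl group is the unit that changes partner: C1 keeps its methyl group and its doubly bonded oxygen, and its bond to O5 gives way to the new bond N2-C1. C4-O5 rises to a double bond, and C4-N2 drops to a single bond. The product is an imide: N2 now bears three carbons, the methyl carbon, C1 and C4, and C1 and C4 are each a carbonyl carbon, C4 with O5 as its oxygen.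

On geometries from B3LYP-D3(BJ)/def2-SVP throughout: electronic energies in the gas phase, with barriers from the reactant at its lowest located minimum. This step's barrier reads 23.3 kcal/mol at M06-2X/def2-TZVP and 21.2 kcal/mol at ωB97M-V/def2-TZVP, a move by -2.1 kcal/mol. Of its class 39 steps are computed alike: for them that move has a median of -2.5 kcal/mol, and eight of ten lie between -2.9 kcal/mol and -2.1 kcal/mol: this step lies at the upper edge of that span. For a next step of this class computed alike: add the class's median to the barrier at M06-2X/def2-TZVP and allow for 0.4 kcal/mol: so near the sum came to the barrier at ωB97M-V/def2-TZVP in eight of ten or more of these steps. Held against this step: the sum, 20.8 kcal/mol, lies 0.4 kcal/mol from the barrier at ωB97M-V/def2-TZVP, 21.2 kcal/mol: inside the allowance.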